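`C/[C:3](C[C:1](=O)[OH:9])=[CH:8]\N`

Read from the drawing, the molecule carries a carboxylic acid group one methylene away from C3, and an amino group on C8, the other end of the double bond C3-C8: `C/[C:3](C[C:1](=O)[OH:9])=[CH:8]\N>>C[C:3]1([CH:8](N)[OH:9])C[C:1]1=O`.

The class of this step gathers steps that start from one molecule, drawn from a public data set and recomputed at one level, in each of which, as here, a carbon-carbon bond forms, a carbon-oxygen bond forms, a carbon-oxygen bond breaks and a carbon-carbon double bond becomes a single bond. In the steps of one class the same bonds change and the same ones share an atom; the members have at most 10 non-hydrogen atoms.

Which atoms take part? C1 is the carboxyl carbon, with its carbonyl oxygen and its hydroxyl oxygen O9. C3 is the alkene carbon that bears a methyl group and the methylene link to C1. C8 is the alkene carbon that bears the amino group and one hydrogen.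

Which bonds change? C1-O9 breaks, C1-C3 forms and C8-O9 forms. C3-C8 drops to a single bond. At the saddle point the reacting atoms C1, C3, C8 and O9 form a ring of four atoms.

What is new in `C[C:3]1([CH:8](N)[OH:9])C[C:1]1=O`? C1, the methylene carbon and C3 make up a ring of three carbons, in which C1 is a ketone carbon. C3 now bears four carbons, and C8 bears the amino group, the hydroxyl group on O9 and one hydrogen.

In this class one molecule passes through the saddle point; its barriers here are measured from the minimum at the reactant end of the path, at B3LYP-D3(BJ)/def2-SVP, gas phase, on that level's own geometries and harmonic frequencies. Vibrations keep half a quantum each even at absolute zero: the zero-point energy; its change on the way to the saddle point goes into the barrier. With zero-point energy the barrier of this step reads 71.0 kcal/mol, in electronic energy 72.8 kcal/mol: they differ by the correction, -1.8 kcal/mol.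

Over 120 counted steps of the class: a median correction of -2.5 kcal/mol, -3.4 kcal/mol to -1.7 kcal/mol for four in five; this step's correction lies inside that range. An estimate for a further step of the class: its electronic barrier with 2.5 kcal/mol taken off, give or take 0.9 kcal/mol; at least four counted steps in five bear that out. What the median correction gives here, 70.3 kcal/mol, misses the computed 71.0 kcal/mol by 0.7 kcal/mol: inside the margin.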